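`C(=O)(c1[nH]cc(N(C[CH:8]=[CH2:7])C(=O)c2ncccc2)[c:4]1)NCC(O)=O`

Watch C8-C4 and C7-C8 in the step as drawn: `C(=O)(c1[nH]cc(N(C[CH:8]=[CH2:7])C(=O)c2ncccc2)[c:4]1)NCC(O)=O>>c1(ncccc1)C(=O)N1c2[c:4]([C@H:8]([CH2:7])C1)c(C(NCC(O)=O)=O)[nH]c2`. What has to change? C8-C4 forms, joining the ring carbon C4 to the inner alkene carbon C8. C7-C8 turns into a single bond. No bond breaks in this drawing.

Read left to right, the step is a five-membered ring closure by an aryl radical on an allyl group.

Now, what sits around these atoms? C4 belongs to a five-membered ring with an N-H group. One neighbour of C4 carries the amide side chain with its carboxylic acid. The other neighbour carries an amide nitrogen, and that nitrogen holds both the allyl group and a carbonyl group bearing a pyridine ring. C8 is tied to this nitrogen through a methylene group, and C7 is the terminal methylene of the allyl group. In the product, C7 stands outside the new ring as a methylene carbon with the open valence.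

That leaves you with some plain questions. How close are C8 and C4 at the transition state? What does C7-C8 look like there? How large is the barrier, and where does the step finish?

Take the new bond: the transition state has C8-C4 at 2.29 Å at the transition state, and you can set beside it a C8-C4 distance of 1.51 Å at the product end. Next, the alkene bond: you find C7-C8 measuring 1.32 Å at the reactant end, a C7-C8 distance of 1.35 Å in the transition state and a C7-C8 distance of 1.48 Å at the product end.

On to the energies: barriers count from the minimum at the start of the path, in gas-phase electronic energy. The neural network potential OrbMol v2 gave geometries and energies. How high is the climb? This closure has a barrier of 3.0 kcal/mol. And where does it finish? You arrive at a reaction energy of -35.0 kcal/mol between the minima at either end. The path began from a single initial conformer. The potential imitates ωB97M-V/def2-TZVPD.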